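Study notes, one step: `c1ccc([N-:3][N+:4]#[CH:7])cc1.CN(C)[CH:2]=[CH2:6]>>CN(C)[C@@H:2]1[N:3](c2ccccc2)[N:4]=[CH:7][CH2:6]1`.

The forecaster thought the pairing natural on seeing these structures. As drawn, from left to right, this step is a 1,3-dipolar cycloaddition of a nitrile imine to an alkene. Partner A is `[CH:7]#[N+:4][N-:3]c1ccccc1`, which bears N3, N4 and C7, and partner B is `[CH2:6]=[CH:2]N(C)C`, which bears C2 and C6.

Reading the drawing: N3 bears the phenyl ring and the formal negative charge, N4 bears the formal positive charge, and C7 is triply bonded to N4 and carries one hydrogen. In the other molecule, C2 bears the dimethylamino group and C6 is the methylene end. Two bonds form, C7-C6 and N3-C2, and the product has a five-membered ring made of C2, N3, N4, C7 and C6.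

The forecaster pictured C7 as the electrophilic end of the dipole and N3 as the nucleophilic end. It reasoned that partner B would be strongly electron-rich, with the dimethylamino lone pair pushing density through C2 onto C6. C6 should attack C7, and N3 should then close onto C2. The forecaster judged the dipole reactive and highly polarizable and the alkene partner donor-activated. From this it expected a small frontier gap and a low barrier from the separated molecules. The forecaster reasoned that C7-C6 would be much further along at the transition state. N3-C2 should lag behind it, because the partial positive charge at C2 would be stabilized by the dimethylamino group and would need little help from N3. The forecaster concluded that a strongly exothermic step with a low barrier should have an early transition state, with both new bonds still long.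

Now the calculation, starting from the top of the path. The saddle point carries a single imaginary frequency of 258i cm-1. The path runs in one stage. Of the stretching of the two forming bonds in the imaginary mode, C7-C6 makes up 94%.

Take the carbon-carbon contact, where the optimised structure has C7-C6 at 2.31 Å at the transition state. The forecast of 2.15 Å for C7-C6 proved 0.16 Å too short. Over at the nitrogen end, the same structure has N3-C2 at 2.99 Å. The forecast of 2.55 Å for N3-C2 proved 0.44 Å too short. For scale, the finished ring has C7-C6 at 1.50 Å at the product end of the path and N3-C2 at 1.50 Å.

How far have the bonds come by then? Charges are IAO charges and bond orders are Wiberg bond orders in the IAO basis, at B3LYP-D3(BJ)/def2-SVP. The forming bonds show C7-C6 with a bond order of 0.24 at the transition state and N3-C2 with a bond order of 0.06. The other three bonds of the reacting ring stand at C7-N4 with a bond order of 2.10, C6-C2 with a bond order of 1.58 and N4-N3 with a bond order of 1.40. In terms of progress, C7-C6 has made 23% of its change in bond order, and N3-C2 has made 6% of its change in bond order. The two forming bonds have made 15% of their change in bond order on average. The blind forecast that the transition state would be early holds: the transition state is early.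

Which way does the charge go? Partner B has given up 0.19 e of charge at the transition state, and partner A has taken up 0.19 e of charge at the transition state. Turning to the orbitals, the gap from the HOMO of partner A to the LUMO of partner B at B3LYP-D3(BJ)/def2-SVP, 7.0 eV, is larger than the gap from the HOMO of partner B to the LUMO of partner A at B3LYP-D3(BJ)/def2-SVP, 3.8 eV.

Energies come next. Energies are given in electronic energy at ωB97M-V/def2-TZVP//B3LYP-D3(BJ)/def2-SVP in the gas phase and a barrier is counted from the separated molecules, unless something else is named. On the cost of reshaping, the electronic distortion energy of partner A at B3LYP-D3(BJ)/def2-SVP in the gas phase, 8.6 kcal/mol, is larger than that of partner B, 1.8 kcal/mol. Set against that cost is an electronic interaction energy of -12.7 kcal/mol between the two distorted partners at the transition state at B3LYP-D3(BJ)/def2-SVP in the gas phase. The whole step comes to a reaction energy of -66.5 kcal/mol in electronic energy between the separate, relaxed molecules of the two sides at ωB97M-V/def2-TZVP//B3LYP-D3(BJ)/def2-SVP in the gas phase.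

That leaves the climb. A cross-check gives a barrier of 2.4 kcal/mol in electronic energy above the separated molecules at ωB97X-D/def2-TZVP//B3LYP-D3(BJ)/def2-SVP in the gas phase. The main figure is a barrier of 2.2 kcal/mol in electronic energy above the separated molecules at ωB97M-V/def2-TZVP//B3LYP-D3(BJ)/def2-SVP in the gas phase. The blind forecast of 7.5 kcal/mol for the barrier in electronic energy above the separated molecules at ωB97M-V/def2-TZVP//B3LYP-D3(BJ)/def2-SVP in the gas phase proved 5.3 kcal/mol too high.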